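Which bonds change when this allylic azide rearranges, and what barrier does the calculation give for the step?

Let us begin with the reaction as drawn, with labels on the reacting atoms: `Fc1ccc(/[CH:1]=[CH:9]/[CH2:6][N:3]=[N+:8]=[N-:5])cc1>>Fc1ccc([C@H:1]([N:5]=[N+:8]=[N-:3])[CH:9]=[CH2:6])cc1`. In the reactant, C1 bears a hydrogen and a para-fluorophenyl ring, and a trans double bond joins it to C9, which bears one hydrogen. C9 is joined to C6, a methylene carbon, and C6 carries the azide group through N3. The azide chain runs from N3 through N8 to N5, with a positive formal charge drawn on N8 and a negative one on the terminal N5. The step drawn here, read from left to right, is a [3,3]-sigmatropic shift of an allylic azide (Winstein rearrangement).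

The reacting atoms form one open chain: C1, C9, C6, N3, N8, N5, with C1 and N5 at its two ends. A new bond joins those two ends: N5-C1 forms. At the other carbon of the allyl unit, N3-C6 breaks. Between the carbons, C9-C1 drops to a single bond, and C6-C9 rises to a double bond. Each of the two links in the azide chain is drawn as a double bond on both sides of the arrow. The positive formal charge stays on N8, and the negative one is drawn on N3 in the product. The para-fluorophenyl ring takes part in none of these bond changes.

What is new in the product is the azide group on C1, held through N5, with N3 at its free end, and a terminal vinyl group made of C9 and C6. C1 now bears four different groups and is drawn as a stereocentre with one defined configuration.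

Gas phase, electronic energies, barriers from the reactant at its lowest located minimum; the geometries come from B3LYP-D3(BJ)/def2-SVP. -2.5 kcal/mol: by so much this step's barrier moves from B3LYP-D3(BJ)/def2-SVP, 25.1 kcal/mol, to B3LYP-D3(BJ)/def2-TZVP, 22.6 kcal/mol. The 46 steps of its class computed alike show -2.2 kcal/mol in the median for that change, eight of ten between -2.6 kcal/mol and -1.6 kcal/mol: this step lies inside that span. In eight of ten or more of these steps the class's median, added to the barrier at B3LYP-D3(BJ)/def2-SVP, gave the barrier at B3LYP-D3(BJ)/def2-TZVP to within 0.6 kcal/mol: on a next step of the class computed alike allow for that much. This step's own sum, 22.9 kcal/mol, misses its barrier at B3LYP-D3(BJ)/def2-TZVP by 0.3 kcal/mol: within the allowance; with nothing added the two barriers lie 2.5 kcal/mol apart; this step is one of the 46 steps counted.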